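In `CC[C:2](=O)[N:5](C)/[CH:7]=[N:1]/C(OC)OC>>CC[C:2](=O)[N:1](C(OC)OC)/[CH:7]=[N:5]/C`, the bond C2-N1 has to be made and the bond C2-N5 has to be broken. C2 is the carbonyl carbon, and it carries an ethyl group. N5 carries a methyl group, N1 carries the dimethoxymethyl group, and C7, with its one hydrogen, is bonded to both nitrogens. In the drawing, N5-C7 rises to a double bond and C7-N1 drops to a single bond.

As drawn, from left to right, this step is a 1,3-shift of an acyl group between the two nitrogens of an amidine.

What does it cost to carry C2 from one nitrogen to the other? The drawn structures name the atoms and give no energy. The saddle point of this shift and the minima on both sides were optimised at B3LYP-D3(BJ)/def2-SVP, in the gas phase. Unless something else is named, barriers are counted from the reactant at its lowest located minimum and given in electronic energy, in the gas phase, at B3LYP-D3(BJ)/def2-SVP. For the saddle point, the calculation finds a barrier that comes to 37.9 kcal/mol above the reactant at its lowest located minimum, in electronic energy at B3LYP-D3(BJ)/def2-SVP in the gas phase.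

How do the two ends of the step stand to each other? Each end, as drawn, holds one carbonyl group and one carbon-nitrogen double bond; what differs is which nitrogen carries what. For this pair, the optimised structures yield a reaction energy of 1.4 kcal/mol between the reactant and the product, each at its lowest located minimum, in electronic energy at B3LYP-D3(BJ)/def2-SVP in the gas phase.

What does another level make of the same saddle point, and how far does its number stand from the one just given?

Take B3LYP/6-31G(d) next. On those geometries, it yields a barrier that comes to 39.7 kcal/mol above the reactant at its lowest located minimum, in electronic energy at B3LYP/6-31G(d)//B3LYP-D3(BJ)/def2-SVP in the gas phase. For the two ends of the step, it yields a reaction energy of 3.1 kcal/mol between the reactant and the product, each at its lowest located minimum, in electronic energy at B3LYP/6-31G(d)//B3LYP-D3(BJ)/def2-SVP in the gas phase. How wide is the shift in the barrier? Set against B3LYP-D3(BJ)/def2-SVP, B3LYP/6-31G(d)//B3LYP-D3(BJ)/def2-SVP raises the barrier, counted from the reactant at its lowest located minimum, by 1.8 kcal/mol; both barriers are in electronic energy in the gas phase.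

Then comes M06-2X/6-311+G(d,p), with the same questions put to it. On the same geometries, it yields a barrier that comes to 40.6 kcal/mol above the reactant at its lowest located minimum, in electronic energy at M06-2X/6-311+G(d,p)//B3LYP-D3(BJ)/def2-SVP in the gas phase. The two ends of the step stand at a reaction energy of 2.9 kcal/mol between the reactant and the product, each at its lowest located minimum, in electronic energy at M06-2X/6-311+G(d,p)//B3LYP-D3(BJ)/def2-SVP in the gas phase. And the shift in the barrier? Set against B3LYP-D3(BJ)/def2-SVP, M06-2X/6-311+G(d,p)//B3LYP-D3(BJ)/def2-SVP raises the barrier, counted from the reactant at its lowest located minimum, by 2.7 kcal/mol; both barriers are in electronic energy in the gas phase.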